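What does this step do to its bonds, and where does its barrier stand among the steps of its class? In `[CH:7]#[N+:9][O-:1].FC(F)(F)[C:6]#[N:3]>>FC(F)(F)[c:6]1[o:1][n:9][cH:7][n:3]1`, two bonds have to be made, C7-N3 and O1-C6, and no drawn connection is broken outright: C7-N9 and N3-C6 stand as triple bonds in the reactants and as ring bonds in the product, and N9-O1 is a single bond as drawn on both sides. The step drawn here, read from left to right, is a 1,3-dipolar cycloaddition of a nitrile oxide to a nitrile. The nitrile oxide `[CH:7]#[N+:9][O-:1]` is an open chain of three heavy atoms. C7 is its carbon end and carries the one hydrogen of the reaction. N9 stands in the middle, joined to C7 by the triple bond and to O1 by a single bond, and bears the formal positive charge. O1 is the oxygen end and bears the formal negative charge. In the nitrile `[N:3]#[C:6]C(F)(F)F`, a triple bond joins C6 and N3. C6 carries the trifluoromethyl group, and N3 is the open end, with no substituent. The trifluoromethyl group stays on C6 from start to finish. Each end of the nitrile oxide meets one atom of the nitrile: the carbon end C7 bonds to the nitrogen N3, and the oxygen end O1 bonds to the carbon C6. These new bonds close the five-membered ring of `FC(F)(F)[c:6]1[n:3][cH:7][n:9][o:1]1`, which holds O1, N9, C7, N3 and C6, and the formal charges of the open chain are gone. C6 now bears O1, N3 and the trifluoromethyl group, and C7 bears N9, N3 and its hydrogen.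

Both barriers are electronic energies in the gas phase, counted from the separated molecules, on geometries from B3LYP-D3(BJ)/def2-SVP. -3.7 kcal/mol: by so much this step's barrier moves from B3LYP/def2-SVP, 14.3 kcal/mol, to B3LYP-D3(BJ)/def2-SVP, 10.6 kcal/mol. That move has a median of -5.1 kcal/mol in its class (32 steps computed alike) and runs from -5.7 kcal/mol to -4.3 kcal/mol in eight of ten: this step lies over the upper end of that span. The barrier at B3LYP/def2-SVP with the class's median added came within 0.8 kcal/mol of the barrier at B3LYP-D3(BJ)/def2-SVP in eight of ten or more of these steps: allow for as much on a next step of the class. For this step the sum did not come within the allowance: 9.2 kcal/mol, 1.4 kcal/mol from its barrier at B3LYP-D3(BJ)/def2-SVP; without the median added the miss is 3.7 kcal/mol; this step is one of the 32 steps counted.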